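Which bonds have to be made and broken in `C=CC[N+:7](=[CH2:5])[O-:9].C1CC1[CH:2]=[CH2:3]>>C=CC[N:7]1[CH2:5][C@H:2](C2CC2)[CH2:3][O:9]1`, and what sits at the reacting atoms?

Two bonds have to be made, C5-C2 and O9-C3. As drawn, from left to right, this step is a 1,3-dipolar cycloaddition of a nitrone to an alkene. Let us take the partners in turn. The nitrone `C=CC[N+:7](=[CH2:5])[O-:9]` brings the chain C5, N7, O9. C5 is a methylene end, double-bonded to N7; N7 carries the formal positive charge and an allyl group; O9 carries the formal negative charge. The alkene `[CH2:3]=[CH:2]C1CC1` brings C2 and C3. C3 is a methylene end, and C2 carries one hydrogen and a cyclopropyl group. As for what gives way, C5-N7 drops to a single bond, and C2-C3 drops to a single bond. The product `C=CC[N:7]1[CH2:5][C@H:2](C2CC2)[CH2:3][O:9]1` is a neutral five-membered ring of N7, C5, C2, C3 and O9, with N7 bonded directly to O9 and C2 drawn as a stereocentre. At the saddle point the reacting atoms form a ring of five atoms, and the arrangement is endo, cyclopropyl being the reference group.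

Nothing was optimised in a solvent model: the gas-phase geometries are kept, and the energy in such a model is computed on them as they are; the barriers told here are electronic energies, all at B3LYP-D3(BJ)/def2-SVP; each barrier stands above the separated molecules. From a conductor-like polarizable continuum model of acetonitrile to the SMD (solvation model based on density) continuum model of acetonitrile this step's barrier goes from 11.8 kcal/mol to 11.5 kcal/mol; that makes a shift of -0.3 kcal/mol. In the class as counted, 513 steps, eight of ten shifts lie from -1.0 kcal/mol to -0.1 kcal/mol, around a median of -0.6 kcal/mol; this step belongs to those counted and lies within that span. As for a further step of this class, to get the barrier in the SMD model of acetonitrile, take 0.6 kcal/mol off the one in the conductor-like model of acetonitrile, the margin being 0.5 kcal/mol (so far does the span reach from its median); the margin is on the shift alone, not on how true either model is; more than half of the median shift is margin here (0.5 kcal/mol of 0.6 kcal/mol): the direction carries to a further step, the size much less so. Carried out on this step, the rule gives 11.8 kcal/mol less 0.6 kcal/mol, that is 11.2 kcal/mol; in the SMD model of acetonitrile the calculation finds 11.5 kcal/mol, a distance of 0.3 kcal/mol, inside the margin; the barrier in the conductor-like model of acetonitrile, left as it is, lies just as far from the value computed in the SMD model of acetonitrile, 0.3 kcal/mol.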